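`n1nn(-c2ccc(cc2)C([N:2]([C:4]2([C:5](=O)Nc3ccccc3)[CH2:1][CH2:3][CH2:7][CH2:8][CH2:6]2)c2ccccc2)=O)cn1`

You are looking at a cyclohexane ring, a tetrazole ring and benzene rings, joined through amide links. A benzene ring bears the tetrazole opposite its carbonyl group, and that carbonyl sits on the amide nitrogen N2. N2 also holds a phenyl ring and is bonded to C4 of the cyclohexane. The same C4 carries the carbonyl carbon C5, whose amide nitrogen holds the remaining phenyl ring. Here is the drawing: `n1nn(-c2ccc(cc2)C([N:2]([C:4]2([C:5](=O)Nc3ccccc3)[CH2:1][CH2:3][CH2:7][CH2:8][CH2:6]2)c2ccccc2)=O)cn1`

What is moving here? The motion is a cyclohexane ring passing out of its chair. The atoms to watch are C4-C1-C3-C7-C8-C6, and every substituent on that ring sits on C4. In the chair, N2 on C4 is axial and C5 on C4 is equatorial. The path starts from this chair, which need not be the lower one. The two minima are a chair and a twist-boat. Behind both energies and geometries stands OrbMol v2, which is a neural network potential.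

The forecaster, given only the drawing and the motion, took C4 as the atom in control, for it carried both large groups. The axial N2, a fully substituted amide nitrogen, was judged to press against the axial hydrogens on C3 and C8, raising the starting chair, and a twist-boat was thought able to relieve this by splaying N2 outward. The secondary amide hydrogen on C5 was probably bonded internally to the aroyl oxygen, a contact that depended on the geometry around C4 and was likely to survive a gentle change of pucker. Partial loss of that contact and of the stacking between the aromatic rings was expected to offset some of the relief. The forecaster pictured the barrier as a partly eclipsed state in which the ring flattened at the C3, C7, C8 end, away from the costly quaternary C4. Both the barrier and the twist-boat were therefore placed a little below the values for plain cyclohexane.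

The potential approximates ωB97M-V with def2-TZVPD. Now follow the ring along the path. How far does its pucker change? The total pucker of the ring is 0.58 Å in the chair, 0.59 Å at the transition state and 0.80 Å in the twist-boat. Values are gas-phase electronic energy, counted from the first minimum. The path climbs to a saddle point 12.9 kcal/mol above the start. The barrier comes from a single starting conformer. On the barrier the forecaster gave 9.8 kcal/mol, which is 3.1 kcal/mol too low. How does the step finish? The step ends 5.0 kcal/mol above its start. That leaves a barrier of 7.9 kcal/mol for the way back. The guess of 4.7 kcal/mol for the end minus the start ended up 0.3 kcal/mol too low. The opposite chair lies beyond this step and was not calculated.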